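The forecaster could see the structures, the bonds that change, the level and the medium. It saw nothing of the calculation's numbers. What it had in front of it was this step: `C[C:7]1(C)[CH2:4][O:2][CH:8]1O>>C[C:7](C)=[CH:8]O.[O:2]=[CH2:4]`.

The reactant is a four-membered ring of C7, C4, O2 and C8. C7 carries two methyl groups, and C8 carries a hydroxyl group. The ring opens at two opposite bonds: C7-C4 and C8-O2 break. On the product side C7-C8 rises to a double bond in the molecule that keeps the methyl groups and the hydroxyl group, and C4-O2 rises to a double bond in formaldehyde.

What barrier and what geometry should such a step have, judged from the drawing alone? The forecaster reasoned that nothing would assist the cleavage, since no bond is made to any outside atom. The forecaster judged a four-centre fragmentation of this kind to be intrinsically difficult. The forecaster thought the two breaking bonds could not overlap well with the two forming pi bonds. Some relief was expected from the substituents. The hydroxyl group on C8 should donate lone-pair density into that carbon as C8-O2 stretched, and the forecaster thought this would cheapen the break. The two methyl groups on C7 should ease the stretch of C7-C4 by stabilising growing radical or cationic character there. The forecaster pictured a transition state with both bonds partly broken and with C8-O2 stretched further than C7-C4. The forecaster concluded that the transition state would be central, with the product double bonds only partly formed.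

Now the geometry of the saddle point, beginning with the carbon-carbon bond of the ring. The optimised reactant has C7-C4 at 1.55 Å at the reactant end of the path, and the saddle point has C7-C4 at 1.77 Å at the transition state. The forecast of 2.05 Å for C7-C4 is 0.28 Å longer than the calculated value.

The carbon-oxygen bond is the other one to measure. In the calculation the ring starts with C8-O2 at 1.43 Å at the reactant end of the path and arrives at C8-O2 at 2.26 Å at the transition state. The forecast of 2.15 Å for C8-O2 is 0.11 Å shorter than the calculated value and counts as a hit.

How high does the path climb to reach that geometry? What follows is electronic energy at ωB97M-V/def2-TZVP on geometries from B3LYP-D3(BJ)/def2-SVP in the gas phase wherever nothing else is named, with each barrier counted from the minimum at the reactant end of the path. On the geometries optimised at B3LYP-D3(BJ)/def2-SVP, the saddle point's and those of the minima on both sides, the barrier in electronic energy above the minimum at the reactant end of the path in the gas phase comes to 57.5 kcal/mol at B3LYP-D3(BJ)/def2-SVP, 60.8 kcal/mol at M06-2X/def2-TZVP and 60.0 kcal/mol at ωB97M-V/def2-TZVP. The blind forecast of 52.0 kcal/mol for the barrier in electronic energy above the minimum at the reactant end of the path at ωB97M-V/def2-TZVP//B3LYP-D3(BJ)/def2-SVP in the gas phase lies 8.0 kcal/mol under the calculated value.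

Does the path pause anywhere on the way up? The path has a single stage.

What has become of the four bonds at the saddle point? By bond order is meant the Wiberg bond order in the IAO basis, by charge the IAO charge, at B3LYP-D3(BJ)/def2-SVP. The two breaking bonds stand at a bond order of 0.62 for C7-C4 at the transition state and a bond order of 0.25 for C8-O2. The two others stand at a bond order of 1.14 for C7-C8 and a bond order of 1.29 for C4-O2.

Where does the charge sit on the atoms of the formaldehyde fragment? For the ring oxygen the calculation has O2 with a charge of -0.44 e at the reactant end of the path and O2 with a charge of -0.65 e at the transition state. For the methylene carbon the figures are C4 with a charge of -0.03 e at the reactant end of the path and C4 with a charge of 0.09 e at the transition state.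

How far toward the products do the breaking bonds stand, and what place on the path does that give the saddle point? C7-C4 has covered 37% of the way to its product bond order at the transition state, and C8-O2 has covered 75% of the way to its product bond order. The two breaking bonds have made 56% of their change in bond order on average, and the step has a synchronicity of 0.67 at the transition state. The blind forecast that the transition state would be central holds: the saddle point is central.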